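`[CH:8]#[N+:3][NH-:1].CC(=O)OC[C:4]1=[CH:5]CCC1`

The ring of atoms in which the bonds change, C8, N3, N1, C4 and C5, is assembled from two molecules: `[CH:8]#[N+:3][NH-:1].CC(=O)OC[C:4]1=[CH:5]CCC1>>CC(=O)OC[C@@:4]12CCC[C@@H:5]1[CH:8]=[N:3][NH:1]2`. As drawn, from left to right, this step is a 1,3-dipolar cycloaddition of a nitrile imine to an alkene. On the left stands a chain of three atoms. Its end atoms are C8, with one hydrogen, and N1, with one hydrogen and the formal negative charge; the middle atom, N3, carries the formal positive charge and is triple-bonded to C8. Its partner is an acetate ester built on a five-membered carbon ring with one double bond, C5-C4. C4 carries a methylene group, which leads through oxygen to the acetyl group, and C5 carries one hydrogen. On the right stands a single molecule with two five-membered rings that share C5-C4. Two bonds form. C8-C5 joins the carbon end of the chain to the ring carbon with the hydrogen, and N1-C4 joins the nitrogen end to the ring carbon with the ester side chain. C8-N3 drops to a double bond, and C5-C4 drops to a single bond. The product is drawn with no formal charges. C4 and C5 are stereocentres in the product, each drawn with a defined configuration. The two reaction energies told here are taken between the separate, relaxed molecules of the two sides, as the product side's energy less the reactant side's; a single level serves throughout, B3LYP-D3(BJ)/def2-SVP in the gas phase, for geometries and harmonic frequencies too; in this class two molecules become one; 298.15 K, every species an ideal gas at 1 atm. In electronic energy the reaction energy is -67.9 kcal/mol, in free energy -47.8 kcal/mol: this step's correction comes to +20.1 kcal/mol. The entropy term alone comes to +15.7 kcal/mol: the product is one molecule where two moved and turned freely, and that motion is now vibration; the rest of the correction, +4.4 kcal/mol, is zero-point energy and thermal enthalpy. Class aside, over 22,021 computed steps in which two molecules become one, none larger than 28 non-hydrogen atoms, the median of the corrections is +18.1 kcal/mol and four in five fall between +16.1 kcal/mol and +19.7 kcal/mol; where no class is known, add 18.1 kcal/mol to the electronic reaction energy and keep a margin of 2.0 kcal/mol. That count is mostly of cycloadditions, though, and a whole class of any kind can lie outside its margin, often at about 15 kcal/mol. Within the class, over 324 counted steps, the correction has its median at +19.0 kcal/mol; +18.1 kcal/mol to +20.4 kcal/mol holds four of five; this step's own correction lies inside that range. To estimate the reaction energy in free energy of a further step of this class, add 19.0 kcal/mol to its electronic reaction energy and allow 1.4 kcal/mol (how far that range reaches from its median); a margin here is on the correction alone, not on the reaction energy's own accuracy. Here the rule by the count of molecules yields -49.8 kcal/mol and the calculation -47.8 kcal/mol: a gap of 2.0 kcal/mol, inside that rule's margin of 2.0 kcal/mol. With the class known, -67.9 kcal/mol plus 19.0 kcal/mol comes to -48.9 kcal/mol, which leaves 1.1 kcal/mol to the computed -47.8 kcal/mol, inside the class's margin of 1.4 kcal/mol; on this step the class's rule is the closer of the two.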